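What happens at each atom when this amine borane meets this imine?

Start with the groups at the reacting atoms, as the drawing gives them: `Fc1cccc([NH2+:9][BH3-:7])c1.C[N:8]=[CH2:4]>>Fc1cccc([NH:9][BH2:7])c1.C[NH:8][CH3:4]`. The step drawn here, read from left to right, is a transfer of two hydrogens from an amine borane to an imine.

On the left side, N9 carries a fluorophenyl ring, with the fluorine meta to N9, and two hydrogens, one of them H9. It is bonded to B7 and bears a formal positive charge. B7 carries three hydrogens, one of them H7, and bears a formal negative charge. Beside this molecule stands the imine, in which N8 carries a methyl group and is joined by a double bond to C4, a methylene end.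

The right side holds two neutral molecules. In the first, N9 has the ring, one hydrogen and B7, and B7 has two hydrogens. The second is dimethylamine, with N8 bonded to the former H9, to the original methyl group and to C4, which has become a methyl carbon.

Two bonds are new: H9-N8 forms and H7-C4 forms. Two are gone: H9-N9 breaks and B7-H7 breaks. H9 passes from N9 to N8, and H7 passes from B7 to C4. C4-N8 drops to a single bond.

The two levels differ in how the energy is computed, not in the structures: the geometries are those of B3LYP-D3(BJ)/def2-SVP; electronic energies in the gas phase are used throughout; a reaction energy is the difference between the separate, relaxed molecules of the two sides. For this step the calculation gives a reaction energy of -35.8 kcal/mol at M06-2X/def2-TZVP and of -34.0 kcal/mol at ωB97M-V/def2-TZVP: a shift of +1.8 kcal/mol. In this class, with 127 steps counted, shifts run from +0.8 kcal/mol to +1.6 kcal/mol in eight cases of ten, with a median of +1.2 kcal/mol; among those counted, this step lies over that span. With a further step of this class in hand, add 1.2 kcal/mol to its reaction energy at M06-2X/def2-TZVP to estimate the one at ωB97M-V/def2-TZVP; 0.4 kcal/mol is the margin, that span's farthest reach from its median; that margin is on the change of level alone. Applied to this step, the rule turns -35.8 kcal/mol into -34.6 kcal/mol (plus 1.2 kcal/mol), against -34.0 kcal/mol at ωB97M-V/def2-TZVP, a gap of 0.6 kcal/mol, outside the margin.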